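Start with what hangs on the reacting atoms. In `C=CC[N+:9](=[CH2:5])[O-:6]` the nitrogen N9 carries an allyl group, an oxide oxygen O6 with a formal negative charge, and a double bond to the unsubstituted methylene carbon C5; N9 itself bears the formal positive charge. In `C[Se][CH:7]=[CH2:8]` the alkene has a bare methylene end, C8, and an inner carbon, C7, that holds a methylseleno group. The product `C=CC[N:9]1[CH2:5][CH2:8][C@H:7]([Se]C)[O:6]1` is a saturated ring of five atoms in which the oxygen sits between the nitrogen and the carbon bearing selenium.

Reading reactants against product, two bonds form. C5-C8 is a new bond between the two methylene carbons. O6-C7 is a new bond from the oxide oxygen to the carbon with the selenium group. In the drawings C5-N9 drops to a single bond, and C8-C7 drops to a single bond as well. At the transition state the reacting atoms form a ring of five atoms, and the arrangement is exo. The allyl double bond takes no part.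

What is open? How long are the two new contacts on the way up, and what has it cost in energy by then? Where on the path does the transition state lie? How high is the barrier? And where do the two new bonds stand once the top has been passed?

Two conventions are needed for all that: bond orders are Wiberg bond orders in the IAO basis, and energies are given in electronic energy at B3LYP-D3(BJ)/def2-SVP in the gas phase, unless something else is named, and a barrier is counted from the complex of the two partners.

On the reactant side of the path, the things to look at are the gap between the two methylene carbons and the gap between oxygen and the selenium-bearing carbon. In the calculation, 26% into the stretch of the path in which the bonds change, the electronic energy at B3LYP-D3(BJ)/def2-SVP in the gas phase stands at 10.7 kcal/mol above the complex of the two partners; C5-C8 is 2.36 Å long (bond order 0.19), O6-C7 is 2.43 Å long (0.14).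

Next comes the question of where the top is. Along the computed path, the transition state lies at 43% of the stretch of the path in which the bonds change. As for its character, judged by how far the bond changes have come, the transition state is early. The height of that point comes out as a barrier in electronic energy above the complex of the two partners at B3LYP-D3(BJ)/def2-SVP in the gas phase that comes to 13.6 kcal/mol. A second energy evaluation on the same geometries yields a barrier in electronic energy above the complex of the two partners at ωB97M-V/def2-TZVP//B3LYP-D3(BJ)/def2-SVP in the gas phase that comes to 16.3 kcal/mol.

Is there any stop between the top and the ring? According to the calculation, the path runs in one stage.

What remains is to look at the same two contacts on the product side, and at the energy there relative to the starting complex. In the optimised path, 75% into the stretch of the path in which the bonds change, the electronic energy at B3LYP-D3(BJ)/def2-SVP in the gas phase stands at 1.6 kcal/mol below the complex of the two partners; C5-C8 is 1.62 Å long (bond order 0.90), O6-C7 is 1.93 Å long (0.64).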